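`O=[S:10]1(=O)[CH2:2][CH:4]=[CH:1][CH:7]=[C:3](c2ccccn2)[CH2:6]1`

Two methylene carbons, C2 and C6, flank the sulfonyl sulfur S10, which bears two oxygens, in the seven-membered ring of `O=[S:10]1(=O)[CH2:2][CH:4]=[CH:1][CH:7]=[C:3](c2ccccn2)[CH2:6]1>>O=[S:10]=O.c1ccc([C:3](/[CH:7]=[CH:1]\[CH:4]=[CH2:2])=[CH2:6])nc1`. As drawn, from left to right, this step is a cheletropic loss of sulfur dioxide from a 2,7-dihydrothiepine 1,1-dioxide to a hexa-1,3,5-triene whose middle double bond is cis along the chain.

What lies beyond those methylene carbons? On the C2 side the neighbour is C4, a ring carbon with one hydrogen, double-bonded to C1. On the C6 side the neighbour is C3, which is double-bonded to C7 and carries a pyridine ring, attached through the pyridine carbon beside the nitrogen. A single bond links C1 to C7. The six ring carbons run C2, C4, C1, C7, C3, C6, and S10 closes the ring between the two ends.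

Which bonds are cut? Two bonds break, C2-S10 and C6-S10. S10 departs with both its oxygens as `O=S=O`, now bonded to no carbon.

What is new in the carbon chain? The carbon product is the open chain `[CH2:2]=[CH:4]/[CH:1]=[CH:7]\[C:3](=[CH2:6])c1ccccn1`. C2-C4 rises to a double bond, C3-C6 rises to a double bond, and C1-C7 rises to a double bond, while C4-C1 and C7-C3 each drop to a single bond. C2 and C6 are now methylene ends of the chain, each bearing two hydrogens and no sulfur.

Gas phase, electronic energies, barriers from the reactant at its lowest located minimum; the geometries come from B3LYP-D3(BJ)/def2-SVP. The barrier of this step: 20.0 kcal/mol at B3LYP-D3(BJ)/def2-SVP; 25.0 kcal/mol at B3LYP-D3(BJ)/def2-TZVP; the move, +5.0 kcal/mol. In its class the 137 steps computed alike have a median move of +4.9 kcal/mol; eight of ten of those steps lie between +4.3 kcal/mol and +5.3 kcal/mol: this step lies inside that span. What carries over to a next step computed alike is the barrier at B3LYP-D3(BJ)/def2-SVP plus the class's median, with an allowance of 0.6 kcal/mol, as an estimate of the barrier at B3LYP-D3(BJ)/def2-TZVP: eight of ten or more of the counted steps lay inside. Left as it stands, this step's 20.0 kcal/mol at B3LYP-D3(BJ)/def2-SVP lies 5.0 kcal/mol from its barrier at B3LYP-D3(BJ)/def2-TZVP; the class's median added gives a sum of 24.9 kcal/mol, 0.1 kcal/mol away: within the allowance. This step is itself among the 137 steps counted. On the same geometries the more reliable ωB97M-V/def2-TZVP gives this step a barrier of 36.9 kcal/mol.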